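Start with what sits on the reacting carbons. The diene `[CH2:3]=[CH:5][C:7](=[CH2:4])C` carries a methyl group on C7, an inner carbon of its chain, while C3 and C4 are plain methylene ends. The alkene `[CH2:6]=[CH:9]C(=O)OC` has a methyl ester group on C9, and C6 is an unsubstituted methylene end. In the product `COC(=O)[C@@H:9]1[CH2:6][CH2:3][CH:5]=[C:7](C)[CH2:4]1` the new bonds C3-C6 and C4-C9 close a ring. C3-C5, C7-C4 and C6-C9 each drop to a single bond, and C5-C7 rises to a double bond. At the saddle point the reacting atoms form a ring of six atoms, and the path treated is the exo one, with the ester carbonyl group s-cis to the C6-C9 double bond.

The forecaster reasoned that the methyl group would push electron density toward C3 (probably a mistake, since a methyl group on C7 pushes it mainly toward C4) and that the ester group would make C6 the electrophilic end. On that premise, it reasoned that this pairing should bring the barrier below that of an unsubstituted pair. The forecaster thought that the s-cis ester would help and that the exo shape would cost something extra. For the reaction energy, the forecaster argued that two pi bonds would be traded for two sigma bonds, and it assumed that the substituents would take something back from that gain.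

A convention comes before any energy: what follows is electronic energy at ωB97M-V/def2-TZVP on geometries from B3LYP-D3(BJ)/def2-SVP in the gas phase wherever nothing else is named, with each barrier counted from the separated molecules. For the climb to the saddle point the calculation gives a barrier of 18.4 kcal/mol in electronic energy above the separated molecules at ωB97M-V/def2-TZVP//B3LYP-D3(BJ)/def2-SVP in the gas phase. On the height of the climb, the blind forecast of 19.0 kcal/mol for the barrier in electronic energy above the separated molecules at ωB97M-V/def2-TZVP//B3LYP-D3(BJ)/def2-SVP in the gas phase was 0.6 kcal/mol too high, which counts as a hit. The whole step comes out with a -47.1 kcal/mol reaction energy in electronic energy between the separate, relaxed molecules of the two sides at ωB97M-V/def2-TZVP//B3LYP-D3(BJ)/def2-SVP in the gas phase. The blind forecast of -39.0 kcal/mol for the reaction energy in electronic energy between the separate, relaxed molecules of the two sides at ωB97M-V/def2-TZVP//B3LYP-D3(BJ)/def2-SVP in the gas phase was 8.1 kcal/mol too high.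

The same saddle point can be quoted in other kinds of energy. With vibrations in their ground state counted in, going from electronic energy to electronic energy with zero-point energy at B3LYP-D3(BJ)/def2-SVP in the gas phase raises the barrier, counted from the separated molecules, by 1.6 kcal/mol. The enthalpy of activation is the difference in heat content between the saddle point and the starting molecules, thermal contributions included. For this step, going from electronic energy to enthalpy at B3LYP-D3(BJ)/def2-SVP in the gas phase moves the barrier, counted from the separated molecules, by 0.9 kcal/mol, which counts as about the same. Next in line stands a barrier of 32.2 kcal/mol in free energy (harmonic, 1 atm) above the separated molecules at ωB97M-V/def2-TZVP//B3LYP-D3(BJ)/def2-SVP in the gas phase. Treating the soft vibrations differently yields a barrier of 33.2 kcal/mol in free energy (low modes after Grimme, 1 atm) above the separated molecules at ωB97M-V/def2-TZVP//B3LYP-D3(BJ)/def2-SVP in the gas phase. Changing the standard state leaves a barrier of 30.3 kcal/mol in free energy (harmonic, 1 M) above the separated molecules at ωB97M-V/def2-TZVP//B3LYP-D3(BJ)/def2-SVP in the gas phase, and with both changes the computed value is a barrier of 31.3 kcal/mol in free energy (low modes after Grimme, 1 M) above the separated molecules at ωB97M-V/def2-TZVP//B3LYP-D3(BJ)/def2-SVP in the gas phase.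

Then the level of theory: keeping the structures of the saddle point and of the minima on both sides as B3LYP-D3(BJ)/def2-SVP gave them, the barrier in electronic energy above the separated molecules in the gas phase is 11.6 kcal/mol at B3LYP-D3(BJ)/def2-SVP, 15.1 kcal/mol at B3LYP-D3(BJ)/def2-TZVP, 17.3 kcal/mol at M06-2X/def2-TZVP, 12.0 kcal/mol at PBE0-D3(BJ)/def2-TZVP and 18.4 kcal/mol at ωB97M-V/def2-TZVP. Against the geometry's own level, in electronic energy in the gas phase, the change from B3LYP-D3(BJ)/def2-SVP to B3LYP-D3(BJ)/def2-TZVP//B3LYP-D3(BJ)/def2-SVP raises the barrier, counted from the separated molecules, by 3.5 kcal/mol. Likewise, in electronic energy in the gas phase, the change from B3LYP-D3(BJ)/def2-SVP to M06-2X/def2-TZVP//B3LYP-D3(BJ)/def2-SVP raises the barrier, counted from the separated molecules, by 5.8 kcal/mol. Finally, in electronic energy in the gas phase, the change from B3LYP-D3(BJ)/def2-SVP to PBE0-D3(BJ)/def2-TZVP//B3LYP-D3(BJ)/def2-SVP moves the barrier, counted from the separated molecules, by 0.4 kcal/mol, which counts as about the same.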